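Start with what sits on the ring of `O=[S:9]1(=O)[CH2:4][CH:3]=[C:7](Cl)[CH2:5]1`. It is a five-membered ring in which S9 carries two oxygens, with a methylene group on each side of that sulfur, C4 and C5. Opposite the sulfur is the double bond between C3 and C7. C7 bears the chlorine and C3 bears a hydrogen. The two methylene groups are therefore in different company: C5 is attached to the chlorine-bearing carbon, C4 to the carbon with the hydrogen.

The products are `O=[S:9]=O` and the chlorinated diene `[CH2:4]=[CH:3][C:7](=[CH2:5])Cl`. To get there, C4-S9 and C5-S9 break. C3-C7 drops to a single bond, while C4-C3 and C7-C5 each rise to a double bond. The chlorine stays on C7.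

A synthetic chemist wants two numbers from this. How high is the barrier to losing the sulfur dioxide, and what does the step cost overall? Then comes a third question: how far do those figures differ from level to level?

The saddle point and the minima on both sides were optimised at B3LYP-D3(BJ)/def2-SVP, and each other level below is a single point on those geometries. Unless something else is named, an energy here is an electronic energy at B3LYP-D3(BJ)/def2-SVP in the gas phase, and a barrier is counted from the reactant at its lowest located minimum. For the loss of the sulfur dioxide, the calculation gives a 19.7 kcal/mol barrier in electronic energy above the reactant at its lowest located minimum at B3LYP-D3(BJ)/def2-SVP in the gas phase. The step overall comes to a reaction energy of 5.0 kcal/mol in electronic energy between the separate, relaxed molecules of the two sides at B3LYP-D3(BJ)/def2-SVP in the gas phase.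

Now change the basis set alone. With that change, the saddle point stands at a 25.2 kcal/mol barrier in electronic energy above the reactant at its lowest located minimum at B3LYP-D3(BJ)/def2-TZVP//B3LYP-D3(BJ)/def2-SVP in the gas phase. For the step overall there is a reaction energy of 11.1 kcal/mol in electronic energy between the separate, relaxed molecules of the two sides at B3LYP-D3(BJ)/def2-TZVP//B3LYP-D3(BJ)/def2-SVP in the gas phase. Set against B3LYP-D3(BJ)/def2-SVP, B3LYP-D3(BJ)/def2-TZVP//B3LYP-D3(BJ)/def2-SVP raises the barrier, counted from the reactant at its lowest located minimum, by 5.5 kcal/mol, both in electronic energy in the gas phase.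

What does B3LYP/6-31G(d) make of the same structures? The computed result is a 22.7 kcal/mol barrier in electronic energy above the reactant at its lowest located minimum at B3LYP/6-31G(d)//B3LYP-D3(BJ)/def2-SVP in the gas phase. Between the two sides stands a reaction energy of 3.3 kcal/mol in electronic energy between the separate, relaxed molecules of the two sides at B3LYP/6-31G(d)//B3LYP-D3(BJ)/def2-SVP in the gas phase. Set against B3LYP-D3(BJ)/def2-SVP, B3LYP/6-31G(d)//B3LYP-D3(BJ)/def2-SVP raises the barrier, counted from the reactant at its lowest located minimum, by 3.0 kcal/mol, both in electronic energy in the gas phase.

Next, another functional, PBE0-D3(BJ)/def2-TZVP. Here the saddle point comes out at a 32.8 kcal/mol barrier in electronic energy above the reactant at its lowest located minimum at PBE0-D3(BJ)/def2-TZVP//B3LYP-D3(BJ)/def2-SVP in the gas phase. The step overall has a reaction energy of 23.5 kcal/mol in electronic energy between the separate, relaxed molecules of the two sides at PBE0-D3(BJ)/def2-TZVP//B3LYP-D3(BJ)/def2-SVP in the gas phase. Set against B3LYP-D3(BJ)/def2-SVP, PBE0-D3(BJ)/def2-TZVP//B3LYP-D3(BJ)/def2-SVP raises the barrier, counted from the reactant at its lowest located minimum, by 13.1 kcal/mol, both in electronic energy in the gas phase.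

What does ωB97X-D/def2-SVP make of the same structures? The single points give a 28.5 kcal/mol barrier in electronic energy above the reactant at its lowest located minimum at ωB97X-D/def2-SVP//B3LYP-D3(BJ)/def2-SVP in the gas phase. For the two sides there is a reaction energy of 9.5 kcal/mol in electronic energy between the separate, relaxed molecules of the two sides at ωB97X-D/def2-SVP//B3LYP-D3(BJ)/def2-SVP in the gas phase. Set against B3LYP-D3(BJ)/def2-SVP, ωB97X-D/def2-SVP//B3LYP-D3(BJ)/def2-SVP raises the barrier, counted from the reactant at its lowest located minimum, by 8.8 kcal/mol, both in electronic energy in the gas phase.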